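What did the forecaster have in front of it, and what was kept from it? It had the two drawn structures, the product, the list of bonds that change, and the level and medium. It had no energy, no length, no bond order. I put myself in the same place and read the drawings.

Partner A is `CC[CH:6]=[N+:5]=[N-:2]`, which bears N2, N5 and C6, and partner B is `[CH:4]#[C:3]B(OC)OC`, which bears C3 and C4. The whole change is `CC[CH:6]=[N+:5]=[N-:2].COB(OC)[C:3]#[CH:4]>>CC[C@@H:6]1[N:5]=[N:2][C:3](B(OC)OC)=[CH:4]1`. I go through the bonds one at a time. C6-C4 forms. N2-C3 forms. With those two links the atoms N2, N5, C6, C4 and C3 make a ring of five, and the product is drawn with exactly that ring. The ethyl group stays on C6. The boron with its two methoxy groups stays on C3. C4 keeps its hydrogen. That is all the drawings tell me.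

Now the forecast, step by step. The forecaster reasoned that C6 would be the nucleophilic end of its molecule. It reasoned that the empty orbital on boron should polarise the triple bond toward C4. From this the forecaster expected the carbon-carbon contact to be the tighter of the two at the saddle point. The forecaster thought that N2 would be the weaker nucleophile, and it thought that the boron group on C3 would get in its way. The nitrogen-carbon contact should therefore still be the longer one. For the barrier, the forecaster judged that the boron group would help the alkyne somewhat. It expected a moderate intrinsic cost for a cycloaddition of this kind. It also expected the loss of free motion of the two molecules to add to the free energy. As for the look of the saddle point, the forecaster pictured bond formation that would be only partly developed, with an alkyne that should not yet be bent much. Its guess was an early transition state.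

I commit to that and turn to the calculation. I start with geometry. The reacting atoms form the ring of five at the saddle point, and the optimised structure has C6-C4 at 2.13 Å at the transition state. On this carbon-carbon distance, the forecast of 2.20 Å for C6-C4 came out 0.07 Å too long, which counts as a hit. The other contact comes next, and the same structure has N2-C3 at 2.56 Å. The forecast of 2.45 Å for N2-C3 came out 0.11 Å too short, which counts as a hit.

How far have the bonds come? One convention before I go on: by bond order is meant the Wiberg bond order in the IAO basis, by charge the IAO charge, at B3LYP-D3(BJ)/def2-SVP. In those terms C6-C4 stands at 34% of its change in bond order at the transition state, and N2-C3 stands at 17% of its change in bond order. Over the pair, the two forming bonds have made 25% of their change in bond order on average. Now the position of the saddle point on the path: the blind forecast that the transition state would be early holds: this is an early transition state.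

What is left is the height. I fix the convention once: unless something else is named, an energy here is a free energy (low modes after Grimme, 1 M) at ωB97M-V/def2-TZVP on geometries from B3LYP-D3(BJ)/def2-SVP in the gas phase, and a barrier is counted from the complex of the two partners. The climb comes out as a 16.2 kcal/mol barrier in free energy (low modes after Grimme, 1 M) above the complex of the two partners at ωB97M-V/def2-TZVP//B3LYP-D3(BJ)/def2-SVP in the gas phase. Set against that number, the blind forecast of 20.0 kcal/mol for the barrier in free energy (low modes after Grimme, 1 M) above the complex of the two partners at ωB97M-V/def2-TZVP//B3LYP-D3(BJ)/def2-SVP in the gas phase came out 3.8 kcal/mol too high.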